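Two molecules meet here: the diene `CO[C:4]([CH:7]=[CH2:9])=[CH2:3]` and the imine `C/[N:1]=[CH:5]/C1CC1`. On the diene a methoxy group sits on C4, the inner carbon that also carries the methylene end C3. The neighbouring inner carbon C7 carries the other methylene end, C9. On the imine a methyl group sits on N1 and a cyclopropyl group sits on C5, and these two atoms are joined by a double bond.

Which atoms can pair up? Each end of the diene must bond to one atom of the imine, and there are two ways of doing that. In the meta pairing the new bonds are C3-C5 and C9-N1: `CO[C:4]([CH:7]=[CH2:9])=[CH2:3].C/[N:1]=[CH:5]/C1CC1>>CO[C:4]1=[CH:7][CH2:9][N:1](C)[C@@H:5](C2CC2)[CH2:3]1`. In the para pairing the new bonds are C9-C5 and C3-N1: `CO[C:4]([CH:7]=[CH2:9])=[CH2:3].C/[N:1]=[CH:5]/C1CC1>>CO[C:4]1=[CH:7][CH2:9][C@@H:5](C2CC2)[N:1](C)[CH2:3]1`. Either way a six-membered ring closes, C5-N1, C3-C4 and C7-C9 drop to single bonds and C4-C7 rises to a double bond. Each pairing comes in an exo and an endo form, which gives four paths: exo meta, endo para, endo meta and exo para.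

What should the barriers do, judged from the structures alone? The forecaster reasoned that the methoxy group on C4 would make C3 the more nucleophilic end of the diene and C9 the less nucleophilic one. It thought that C5 would be the electrophilic site of the imine and N1 the electron-rich one. The forecaster argued that the meta pairing would match these polarities and that the para pairing would mismatch them. It expected both meta paths to lie below both para paths. The forecaster reasoned that an imine would lack the carbonyl-type pi system behind an endo preference. It thought that the cyclopropyl group on C5 and the methyl group on N1 would favour the exo arrangement slightly. It expected exo below endo within each pairing, with a gap smaller than the one between the pairings.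

Energies are given in electronic energy at ωB97M-V/def2-TZVP//B3LYP-D3(BJ)/def2-SVP in the gas phase and a barrier is counted from the separated molecules, unless something else is named. As to the four barriers, the blind forecast that the barriers would rise in the order the exo meta path, the endo meta path, the exo para path and the endo para path holds: in rising order of the barrier in electronic energy above the separated molecules at ωB97M-V/def2-TZVP//B3LYP-D3(BJ)/def2-SVP in the gas phase: the exo meta path, 25.8 kcal/mol; the endo meta path, 27.7 kcal/mol; the exo para path, 30.6 kcal/mol; the endo para path, 33.6 kcal/mol.

What separates the two meta paths? The exo meta path is favoured over the endo meta path, of the paths computed. In the calculation, the barrier in electronic energy above the separated molecules at ωB97M-V/def2-TZVP//B3LYP-D3(BJ)/def2-SVP in the gas phase of the endo meta path lies 1.9 kcal/mol above that of the exo meta path. Between the two exo paths, the barrier in electronic energy above the separated molecules at ωB97M-V/def2-TZVP//B3LYP-D3(BJ)/def2-SVP in the gas phase of the exo meta path lies 4.8 kcal/mol below that of the exo para path.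

What do the transition states look like? In each of them the reacting atoms form a ring of six atoms. For the rest of this account, the bond orders are of Wiberg's kind, in the IAO basis and the charges are IAO charges, at B3LYP-D3(BJ)/def2-SVP.

The calculation finds 2.61 Å for C3-C5 and 1.81 Å for C9-N1 at the transition state of the exo meta path. Here C9-N1 is further along than C3-C5 at the transition state of the exo meta path, and the transition state of the exo meta path is early.

Then comes 2.13 Å for C9-C5 and 2.06 Å for C3-N1 at the transition state of the endo para path. At the transition state of the endo para path, C3-N1 and C9-C5 are about equally far along, and the transition state of the endo para path is central.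

The third structure has 2.20 Å for C3-C5 and 2.02 Å for C9-N1 at the transition state of the endo meta path. At the transition state of the endo meta path, C9-N1 and C3-C5 are about equally far along, and the transition state of the endo meta path is central.

The remaining structure has 2.27 Å for C9-C5 and 1.97 Å for C3-N1 at the transition state of the exo para path, and the transition state of the exo para path is central.

What charge does N1 carry in these four structures? Across the paths, in rising order of the charge on N1 at the transition state: the endo meta path, -0.27 e, and the endo para path, -0.27 e, about the same; the exo para path, -0.24 e; the exo meta path, -0.18 e.

Does the charge on N1 at the transition state go along with the barrier?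

Among the four paths, in four of the five pairs that differ in both, the lower barrier in electronic energy above the separated molecules at ωB97M-V/def2-TZVP//B3LYP-D3(BJ)/def2-SVP in the gas phase goes with the less negative charge on N1 at the transition state, in the other one with the more negative; in one further pair the barrier differs though that charge does not.

Now the reaction energies.

In rising order of the reaction energy in electronic energy between the separate, relaxed molecules of the two sides at ωB97M-V/def2-TZVP//B3LYP-D3(BJ)/def2-SVP in the gas phase: the endo meta path, -33.0 kcal/mol, and the exo meta path, -33.0 kcal/mol, about the same; the endo para path, -31.7 kcal/mol, and the exo para path, -31.7 kcal/mol, about the same.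

Does the reaction energy go along with the barrier?

Among the four paths, in every pair that differs in both, the lower barrier in electronic energy above the separated molecules at ωB97M-V/def2-TZVP//B3LYP-D3(BJ)/def2-SVP in the gas phase goes with the lower reaction energy between the separate, relaxed molecules of the two sides; in two further pairs the barrier differs though the reaction energy does not.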